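Step notes, drawing first: `c1(F)cc(ccc1)NC(c1c2ccc(cc2[nH]c(=O)c1)[C:9]#[CH:4])=O.C1([N:6]=[N+:3]=[N-:7])CCCCC1>>C1([n:6]2[n:3][n:7][c:9]([cH:4]2)-c2cc3[nH]c(=O)cc(c3cc2)C(Nc2cccc(c2)F)=O)CCCCC1`.

C9 is the inner alkyne carbon, and it sits directly on the benzene ring of a fused bicycle. C4 is the terminal alkyne carbon and bears one hydrogen. Elsewhere on that bicycle stand a ring carbonyl, a ring nitrogen bearing hydrogen, and an amide whose nitrogen carries a fluorophenyl group. On the azide, N6 is bonded to a ring carbon of the cyclohexyl group, N3 is the central nitrogen with the formal positive charge, and N7 is the terminal nitrogen with the formal negative charge.

As drawn, the step is a cycloaddition of an azide to a terminal alkyne that gives the 1,4-triazole.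

Comparing labels across the arrow, C4-N6 is a new bond and C9-N7 is a new bond. The product has a new five-membered ring of two carbons and three nitrogens. C4-C9 is drawn triple in the reactant and is a ring bond in the product. N6-N3 and N3-N7 are drawn double in the azide and are ring bonds in the product.

Open questions. At the transition state, how far apart are the atoms of each new bond, and is one of the pair shorter? How much multiple-bond character remains in the alkyne and the azide? Which partner hands over electrons? How high is the barrier, and where does the step finish? Both geometries and energies are those of OrbMol v2, which is a neural network potential. The potential was trained to match ωB97M-V with def2-TZVPD. Energies and geometries both carry a correction from a small network trained on related steps at the potential's target DFT level.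

Distances come first. C9-N7 in the transition structure, 2.24 Å, is longer than C4-N6, 2.07 Å. For comparison, the product has C4-N6 at 1.35 Å at the path's product end and a C9-N7 distance of 1.36 Å at the end of the path.

Now the bonding in the saddle-point picture. For these numbers, bond orders (Wiberg) and charges come from GFN2-xTB. The two new bonds show a bond order of 0.28 for C4-N6 in the transition structure and a bond order of 0.22 for C9-N7. In the alkyne unit the calculation returns a bond order of 2.54 for C4-C9. The azide chain has a bond order of 1.47 for N6-N3 and a bond order of 2.11 for N3-N7.

Between the two partners, the cyclohexyl azide has given up electron density at the saddle point, and the substrate has taken up electron density at the transition state.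

That leaves the energies. For everything below, the scale is gas-phase electronic energy, from the isolated molecules. The calculation puts the step at an activation barrier of 19.0 kcal/mol. For the overall step there is an energy change of -76.5 kcal/mol between the separate, relaxed molecules of the two sides. The barrier belongs to a single starting conformer.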